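The step is drawn as `CO[B:9](OC)[C@H:4]1[CH:2]=[CH:5][C:6](Br)=[CH:8]1>>CO[B:9](OC)[C@@H:2]1[CH:4]=[CH:8][C:6](Br)=[CH:5]1`. On the left, a boron atom with two methoxy groups stands on the saturated ring carbon C4, which also carries one hydrogen. The ring has five carbons, and the ring neighbours of C4 are C2 and C8. C2 is doubly bonded to C5, and C6, which bears the bromine, is doubly bonded to C8. On the right, boron stands on C2 and bromine is still on C6. As drawn, B9-C2 forms and B9-C4 breaks. In the ring, C4-C8 rises to a double bond, C5-C6 rises to a double bond, C2-C5 drops to a single bond and C6-C8 drops to a single bond.

As drawn, from left to right, this step is a [1,5]-sigmatropic shift of a boryl group around a cyclopentadiene ring. The two sides of this step are mirror images of one molecule, which a drawing without stereo marks does not show: the step is degenerate.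

From the structures one would expect boron to reach C4 and C2 at once through its vacant p orbital, in a bridged three-centre arrangement. The forecaster reasoned that the oxygen lone pairs of the methoxy groups would feed that orbital and make boron less eager to bridge. That donation should raise the climb. The bromine on C6 was thought to be remote from the migration and to have a small net effect. The forecaster judged that the boryl-bearing carbon should stand one ring carbon away from the brominated carbon on both sides. The forecaster concluded that the product should be the same constitutional isomer with inverted configuration at the new saturated carbon. The forecaster expected the rearrangement to be thermoneutral.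

How high is the saddle point? Unless something else is named, barriers are counted from the reactant at its lowest located minimum and given in electronic energy, in the gas phase, at ωB97M-V/def2-TZVP//B3LYP-D3(BJ)/def2-SVP. For this saddle point the calculation finds a barrier of 16.1 kcal/mol at ωB97M-V/def2-TZVP//B3LYP-D3(BJ)/def2-SVP in the gas phase, in electronic energy, above the reactant at its lowest located minimum. The blind forecast of 21.0 kcal/mol for the barrier in electronic energy above the reactant at its lowest located minimum at ωB97M-V/def2-TZVP//B3LYP-D3(BJ)/def2-SVP in the gas phase came out 4.9 kcal/mol too high.

The next question is where the count begins. The minimum at the reactant end of the path is a starting point of its own, and from it the climb comes out as a barrier of 14.5 kcal/mol at ωB97M-V/def2-TZVP//B3LYP-D3(BJ)/def2-SVP in the gas phase, in electronic energy, above the minimum at the reactant end of the path.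

The structures can also stay fixed while the method of the energy changes. One set of structures, the saddle point and the minima on both sides as optimised at B3LYP-D3(BJ)/def2-SVP, gives a barrier in electronic energy above the reactant at its lowest located minimum in the gas phase of 16.5 kcal/mol at B3LYP-D3(BJ)/def2-SVP, 13.5 kcal/mol at PBE0-D3(BJ)/def2-SVP, 16.8 kcal/mol at ωB97X-D/def2-TZVP and 16.1 kcal/mol at ωB97M-V/def2-TZVP. Two of these values can be read as shifts. Set against B3LYP-D3(BJ)/def2-SVP, PBE0-D3(BJ)/def2-SVP//B3LYP-D3(BJ)/def2-SVP lowers the barrier, counted from the reactant at its lowest located minimum, by 3.0 kcal/mol; both barriers are in electronic energy in the gas phase. Set against B3LYP-D3(BJ)/def2-SVP, ωB97X-D/def2-TZVP//B3LYP-D3(BJ)/def2-SVP moves the barrier, counted from the reactant at its lowest located minimum, by 0.3 kcal/mol: the two values count as about the same; both barriers are in electronic energy in the gas phase.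

What remains is where the step leads. As to the energy of the step as a whole, the blind forecast of 0.0 kcal/mol for the reaction energy in electronic energy between the reactant and the product, each at its lowest located minimum at ωB97M-V/def2-TZVP//B3LYP-D3(BJ)/def2-SVP in the gas phase came out exactly right, which counts as a hit. The step closes with a 0.0 kcal/mol reaction energy at ωB97M-V/def2-TZVP//B3LYP-D3(BJ)/def2-SVP in the gas phase, in electronic energy, between the reactant and the product, each at its lowest located minimum. The path shows a 0.0 kcal/mol reaction energy at ωB97M-V/def2-TZVP//B3LYP-D3(BJ)/def2-SVP in the gas phase, in electronic energy, between the minima at the two ends of the path. The optimised structures give a 0.0 kcal/mol reaction energy at B3LYP-D3(BJ)/def2-SVP in the gas phase, in electronic energy, between the minima at the two ends of the path.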